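The ring of atoms in which the bonds change can be traced on the reaction as drawn: `C[C:1]#[N+:7][O-:9].CC(=O)C1=CC(=O)[CH:8]=[CH:5]C1=O>>CC(=O)C1=CC(=O)[C@@H:8]2[O:9][N:7]=[C:1](C)[C@@H:5]2C1=O`. The step drawn here, read from left to right, is a 1,3-dipolar cycloaddition of a nitrile oxide to an alkene. At the saddle point that ring has five atoms: C1, N7 and O9 from the one molecule, C5 and C8 from the other.

The first molecule is acetonitrile oxide, `C[C:1]#[N+:7][O-:9]`. Its three reacting atoms run in a row. C1 carries a methyl group and is bonded to N7, N7 carries the formal positive charge and is bonded to O9, and O9 carries the formal negative charge. C1-N7 is drawn as a triple bond.

The second molecule, `CC(=O)C1=CC(=O)[CH:8]=[CH:5]C1=O`, is a benzoquinone with an acetyl group: a six-membered carbon ring with two ketone carbonyl groups and two ring double bonds. C5 and C8 are the two ends of the ring double bond that has no acetyl group on it, and each carries one hydrogen. Beside C5 stands a ring carbonyl carbon, and the next ring atom along is the carbon that bears the acetyl group. Beside C8 stands the other ring carbonyl carbon, whose other neighbour is a ring carbon with one hydrogen. That carbon and the acetyl-bearing carbon share the second ring double bond. So C5 and C8 each sit next to a carbonyl group, and the acetyl group stands on the side of C5.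

Two bonds form. C1-C5 joins the methyl-bearing carbon of the nitrile oxide to the ring carbon on the acetyl side, and O9-C8 joins the oxygen to the ring carbon on the other side. C5-C8 drops to a single bond. C1-N7 is drawn as a double bond on the right of the arrow, with the methyl group still on C1.

In the product, `CC(=O)C1=CC(=O)[C@@H:8]2[O:9][N:7]=[C:1](C)[C@@H:5]2C1=O`, the atoms C1, N7, O9, C8 and C5 make up a new ring, and that ring shares the atoms C5 and C8 with the six-membered carbon ring. C5 and C8 each keep their hydrogen and are drawn as stereocentres. The acetyl group, both ring carbonyl groups and the second ring double bond stand unchanged in the product.

Energies are electronic, at B3LYP-D3(BJ)/def2-SVP in the gas phase, counted from the complex of the two partners; how far a bond has come means the share made of its change in Wiberg bond order between the path's two ends. The barrier comes to 13.8 kcal/mol, the reaction energy to -23.5 kcal/mol. The saddle point has C1-C5 at 2.14 Å (bond order 0.33) and O9-C8 at 2.23 Å (bond order 0.25). 31%: so far, on the mean, the two forming bonds have come at the saddle point; over 1,461 steps of the class, computed alike, the median is 26%, and the middle eight tenths run from 21% to 31%: this step lies at the upper edge of that span, within a point of its end. Halved at the median of their reaction energies, -34.6 kcal/mol, these steps show a median of 24% at the saddle points of the more downhill half and of 29% in the other half: in this class the bonds have come less far at the saddle points of the more downhill steps; this step is of the less downhill half. Three classes computed alike, in the order of their median reaction energies, each with that median and with the median of how far the bonds have come at its saddle points: this step's own class, 1,461 steps: -34.6 kcal/mol, 26%; 195 steps of the kind a rearrangement of an isocyanide to a nitrile: -19.3 kcal/mol, 61%; 284 steps of the kind a four-electron ring opening of a 1-azetine: -6.2 kcal/mol, 46%. On a next step of this step's class allow for 5 points to either side of the class's median: eight of ten or more of its steps lie within that; less far the more downhill that next step is. For steps of this kind the more reliable ωB97M-V/def2-TZVP puts the reaction energy about 10 kcal/mol lower than B3LYP-D3(BJ)/def2-SVP does, which would make it about -34 kcal/mol for this step. At ωB97M-V/def2-TZVP the median reaction energy for this step's class would be about -45 kcal/mol in place of -34.6 kcal/mol.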